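I start with the ring of six atoms in which the bonds change, and I read it off the drawn reaction: `C/[CH:3]=[CH:1]/[CH:7]=[CH2:9].CN(C)C(=O)[C:2]#[CH:5]>>CN(C)C(=O)[C:2]1=[CH:5][CH2:9][CH:7]=[CH:1][C@H:3]1C`. Going round, the ring runs C3, C1, C7, C9, C5, C2. The diene supplies C3, C1, C7 and C9. The alkyne supplies C2 and C5. C3 carries the methyl group, and C2 carries the dimethylamide group. C9-C5 forms. C3-C2 forms. C7-C1 rises to a double bond. C9-C7 drops to a single bond. C1-C3 drops to a single bond. C5-C2 drops to a double bond. That is the whole bond count, and I can commit to it from the drawing alone.

The step drawn here, read from left to right, is a Diels-Alder reaction with an alkyne as the dienophile. Turning an acyl group about its bond to the alkyne carbon can give more than one saddle point, and only one of them is given here, so its barrier is not shown to be the lowest; a check of eight reactions of amide, aldehyde, trifluoromethyl ketone and diester alkynes (b3lyp-d3bj with def2-svp, up to five starts each) found two to four, the two lowest about the same in height on six, close on two.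

Now the height. How high is the climb to this saddle point? Does that height stay put when I change the kind of energy? Does it stay put when I keep the geometries and change the method? What does a continuum medium do to it?

I need a convention before any number. The level is ωB97M-V/def2-TZVP//B3LYP-D3(BJ)/def2-SVP in the gas phase, the energies are given in electronic energy and a barrier is counted from the separated molecules, unless something else is named. I begin with the bare electronic energy: the saddle point carries a 17.4 kcal/mol barrier in electronic energy above the separated molecules at ωB97M-V/def2-TZVP//B3LYP-D3(BJ)/def2-SVP in the gas phase. Zero-point energy comes next, and I write down an 18.8 kcal/mol barrier in electronic energy with zero-point energy above the separated molecules at ωB97M-V/def2-TZVP//B3LYP-D3(BJ)/def2-SVP in the gas phase. Enthalpy is my next stop, with an 18.0 kcal/mol barrier in enthalpy above the separated molecules at ωB97M-V/def2-TZVP//B3LYP-D3(BJ)/def2-SVP in the gas phase. Then comes free energy, where the calculation has a 31.9 kcal/mol barrier in free energy (harmonic, 1 atm) above the separated molecules at ωB97M-V/def2-TZVP//B3LYP-D3(BJ)/def2-SVP in the gas phase. I change the treatment of the low modes and note a 32.6 kcal/mol barrier in free energy (low modes after Grimme, 1 atm) above the separated molecules at ωB97M-V/def2-TZVP//B3LYP-D3(BJ)/def2-SVP in the gas phase.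

One choice remains. For dissolved molecules, the standard state of a free energy is the fixed reference concentration to which every species is referred. With that change, the harmonic treatment has a 30.0 kcal/mol barrier in free energy (harmonic, 1 M) above the separated molecules at ωB97M-V/def2-TZVP//B3LYP-D3(BJ)/def2-SVP in the gas phase. The low-mode treatment has a 30.7 kcal/mol barrier in free energy (low modes after Grimme, 1 M) above the separated molecules at ωB97M-V/def2-TZVP//B3LYP-D3(BJ)/def2-SVP in the gas phase.

I go back to electronic energy and swap the method. Keeping the structures of the saddle point and of the minima on both sides as B3LYP-D3(BJ)/def2-SVP gave them, the barrier in electronic energy above the separated molecules in the gas phase is 10.7 kcal/mol at B3LYP-D3(BJ)/def2-SVP, 14.1 kcal/mol at B3LYP-D3(BJ)/def2-TZVP, 15.3 kcal/mol at M06-2X/6-311+G(d,p), 11.6 kcal/mol at PBE0-D3(BJ)/def2-TZVP and 17.4 kcal/mol at ωB97M-V/def2-TZVP. I take the shifts one at a time. With the functional kept, in electronic energy in the gas phase, the change from B3LYP-D3(BJ)/def2-SVP to B3LYP-D3(BJ)/def2-TZVP//B3LYP-D3(BJ)/def2-SVP raises the barrier, counted from the separated molecules, by 3.4 kcal/mol. I switch functional and basis set together, and in electronic energy in the gas phase, the change from B3LYP-D3(BJ)/def2-SVP to M06-2X/6-311+G(d,p)//B3LYP-D3(BJ)/def2-SVP raises the barrier, counted from the separated molecules, by 4.6 kcal/mol. One more functional remains: in electronic energy in the gas phase, the change from B3LYP-D3(BJ)/def2-SVP to PBE0-D3(BJ)/def2-TZVP//B3LYP-D3(BJ)/def2-SVP moves the barrier, counted from the separated molecules, by 0.9 kcal/mol: the two values count as about the same.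

The medium comes last, and I take the continuum models in pairs. At B3LYP-D3(BJ)/def2-SVP, in electronic energy, a conductor-like polarizable continuum model of acetonitrile in place of the gas phase raises the barrier, counted from the separated molecules, by 1.3 kcal/mol, and at B3LYP-D3(BJ)/def2-SVP, in electronic energy, the SMD (solvation model based on density) continuum model of acetonitrile in place of the gas phase raises the barrier, counted from the separated molecules, by 1.1 kcal/mol. Now the other solvent: at B3LYP-D3(BJ)/def2-SVP, in electronic energy, a conductor-like polarizable continuum model of toluene in place of the gas phase moves the barrier, counted from the separated molecules, by 0.8 kcal/mol: the two values count as about the same, and at B3LYP-D3(BJ)/def2-SVP, in electronic energy, the SMD (solvation model based on density) continuum model of toluene in place of the gas phase moves the barrier, counted from the separated molecules, by 0.9 kcal/mol: the two values count as about the same.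

Where does the step lead? The step has a reaction energy that comes to -60.0 kcal/mol in electronic energy between the minima at the two ends of the path at ωB97M-V/def2-TZVP//B3LYP-D3(BJ)/def2-SVP in the gas phase. It also has a reaction energy that comes to -59.8 kcal/mol in electronic energy between the minima at the two ends of the path at B3LYP-D3(BJ)/def2-SVP in the gas phase.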